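`CC[C:1](C)=[N+:7]=[N-:4].[CH:3]#[CH:8]`

What happens to the barrier of this ring closure when the phenyl group on C1 gives way to an ethyl group? I start from the drawings. The ethyl member pairs `CCC(C)=[N+]=[N-]` with `C#C`. The phenyl member pairs `CC(=[N+]=[N-])c1ccccc1` with that same partner. The labelled step for the ethyl member is `CC[C:1](C)=[N+:7]=[N-:4].[CH:3]#[CH:8]>>CC[C@@:1]1(C)[N:7]=[N:4][CH:8]=[CH:3]1`. C1 carries a methyl group in both members, and its second group is the one I change. Nothing else differs.

Now I place the change. C1 is a reacting atom. C1-C3 forms there, and N4-C8 forms at the other end of the new ring. C1-N7 drops to a single bond, and C3-C8 drops from a triple to a double bond. The changed group therefore sits directly on an atom that gains a bond. Three questions stand open. How far does the change reach the barrier? Does it touch C1-C3, the bond at its own atom, or N4-C8, with N4 two bonds away from C1? Where does each step end?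

I go to the barrier. For the energies, what follows is electronic energy at ωB97M-V/def2-TZVP on geometries from B3LYP-D3(BJ)/def2-SVP in the gas phase wherever nothing else is named, with each barrier counted from the separated molecules. In the calculation, going from the phenyl member to the ethyl member lowers the barrier in electronic energy above the separated molecules at ωB97M-V/def2-TZVP//B3LYP-D3(BJ)/def2-SVP in the gas phase by 2.8 kcal/mol, from 14.5 kcal/mol to 11.7 kcal/mol.

Now the transition states, one member beside the other. The reacting atoms form a ring of five atoms in both. A word on terms: bond orders are Wiberg bond orders in the IAO basis and charges are IAO charges, at B3LYP-D3(BJ)/def2-SVP. I take C1-C3 now, the bond at the atom that holds the changed group. The optimised geometry shows 2.23 Å for C1-C3 and 2.38 Å for N4-C8 at the transition state of the ethyl member, beside 2.22 Å for C1-C3 and 2.29 Å for N4-C8 at the transition state of the phenyl member. The two members are about the same in the C1-C3 distance, the charge on C1, the charge on N4, the charge on C3 and the charge on C8, all at the transition state.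

Then N4-C8, the bond at the other end of the ring. N4-C8 at the transition state of the ethyl member, 2.38 Å, is longer than that bond at the transition state of the phenyl member, 2.29 Å. I note that difference and carry it along.

Where do these structures sit on the path? The transition state is early in both members.

Then the end of the step. Each product holds a ring of five atoms: C1, N7, N4, C8 and C3. C1 keeps its methyl group and its changed group. The reaction energy in electronic energy between the separate, relaxed molecules of the two sides at ωB97M-V/def2-TZVP//B3LYP-D3(BJ)/def2-SVP in the gas phase for the phenyl member, -53.5 kcal/mol, is higher than that for the ethyl member, -59.9 kcal/mol.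

I go back to the barrier once more, now with the method that made the geometries. The barrier in electronic energy above the separated molecules at B3LYP-D3(BJ)/def2-SVP in the gas phase for the phenyl member, 11.6 kcal/mol, is higher than that for the ethyl member, 8.7 kcal/mol.

One question remains for this pair. Does the N4-C8 distance at the transition state go along with the barrier here?

In this pair the lower barrier in electronic energy above the separated molecules at ωB97M-V/def2-TZVP//B3LYP-D3(BJ)/def2-SVP in the gas phase goes with the longer N4-C8 distance at the transition state.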